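Student: Which bonds change in `C=[C:8](/[CH:9]=[CH:7]\C)[CH:5](N)[NH2:1]>>[H]/[N:1]=[CH:5]/N.C=[C:8]=[CH:9][CH2:7]C`, and what does the calculation say about its barrier?

Tutor: In this step the bond C7-H1 has to be made, and the bonds N1-H1 and C5-C8 have to be broken. What is called its class here: steps of two public data sets, computed anew, whose bonds form, break and change in order between the same elements and in the same pattern as this one's.

Start with the reactant, which is a single molecule: a conjugated diene that carries a carbon with two amino groups. That carbon is C5. It bears one hydrogen, the nitrogen N1, a second amino nitrogen without a label, and the diene carbon C8. N1 carries H1 and one further hydrogen. C8 is an inner carbon of the diene: besides C5 it holds a double bond to a terminal methylene and a single bond to C9. C9 bears one hydrogen and is doubly bonded to C7, and C7 bears one hydrogen and a methyl group.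

H1 is the atom that moves: it leaves N1 and ends on C7, the end of the C9-C7 double bond that carries the methyl group. At the saddle point the reacting atoms H1, N1, C5, C8, C9 and C7 form a ring of six atoms.

Two molecules come out of the step. C5-N1 rises to a double bond. This gives formamidine, in which N1 now bears one hydrogen and C5 keeps its hydrogen and its second amino group. C8-C9 rises to a double bond and C9-C7 drops to a single bond. This gives an allene: C8 now bears two double bonds, and C7, now holding the former H1, is the methylene of an ethyl group on C9.

Gas phase, electronic energies, barriers from the minimum at the reactant end of the path; the geometries come from B3LYP-D3(BJ)/def2-SVP. From B3LYP/def2-SVP to B3LYP-D3(BJ)/def2-SVP this step's barrier goes from 47.0 kcal/mol to 46.3 kcal/mol: by -0.7 kcal/mol. Eight of ten of the 62 steps of its class computed alike show a move between -1.5 kcal/mol and -0.2 kcal/mol, with a median of -0.8 kcal/mol: this step lies inside that span. In eight of ten or more of these steps the class's median, added to the barrier at B3LYP/def2-SVP, gave the barrier at B3LYP-D3(BJ)/def2-SVP to within 0.7 kcal/mol: on a next step of the class computed alike allow for that much. On this step itself 47.0 kcal/mol with the median added gives 46.2 kcal/mol, 0.1 kcal/mol from the 46.3 kcal/mol at B3LYP-D3(BJ)/def2-SVP: within that allowance; taken as it is, the barrier at B3LYP/def2-SVP misses that at B3LYP-D3(BJ)/def2-SVP by 0.7 kcal/mol; this step is itself among the 62 steps counted. This step's barrier is better taken from ωB97M-V/def2-TZVP, which on the same geometries gives 55.0 kcal/mol.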